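`CC(C)(C)[CH:5]=[N+:9]=[N-:4].FC(F)(F)[C:3]#[CH:8]`

Start with the bonds. C5-C8 forms and N4-C3 forms, and these two new bonds close a ring. Here is the whole change, with labels on the atoms that react: `CC(C)(C)[CH:5]=[N+:9]=[N-:4].FC(F)(F)[C:3]#[CH:8]>>CC(C)(C)[C@@H:5]1[N:9]=[N:4][C:3](C(F)(F)F)=[CH:8]1`. To fix the names, partner A is `CC(C)(C)[CH:5]=[N+:9]=[N-:4]`, which bears N4, C5 and N9, and partner B is `[CH:8]#[C:3]C(F)(F)F`, which bears C3 and C8.

Now look at what sits around the reacting atoms. C5 carries a tert-butyl group and a hydrogen, and it is joined to N9, which is drawn with a positive formal charge. N4 is the terminal nitrogen, drawn with a negative formal charge. In the other molecule C3 carries the trifluoromethyl group, while C8 carries only a hydrogen. The drawn product has a ring of five atoms, with the tert-butyl group and the trifluoromethyl group on different carbons. The triple bond C8-C3 drops to a double bond, and C5-N9 drops to a single bond.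

That leaves you with several questions. How close have the two ends come at the saddle point? How much bonding is there already? Which molecule hands electrons to the other? And how high is the climb?

Take the geometry to begin with. The reacting atoms form a ring of five atoms, and the optimised structure has C5-C8 at 2.28 Å and N4-C3 at 2.37 Å at the transition state. What will these distances be in the end? The path finishes with C5-C8 measuring 1.49 Å at the product end of the path and N4-C3 measuring 1.43 Å.

How much bonding is that? A word on terms: by bond order is meant the Wiberg bond order in the IAO basis, by charge the IAO charge, at B3LYP-D3(BJ)/def2-SVP. On this measure, the two forming bonds have made 23% of their change in bond order on average at the transition state. In the calculation, the saddle point is early, and the path has a single stage.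

Which way do the electrons go? Look at the frontier orbitals of the two molecules: the gap from the HOMO of partner B to the LUMO of partner A at B3LYP-D3(BJ)/def2-SVP, 7.7 eV, is larger than the gap from the HOMO of partner A to the LUMO of partner B at B3LYP-D3(BJ)/def2-SVP, 5.4 eV. The charges at the saddle point speak to the same question: partner A has given up 0.18 e of charge at the transition state.

What does it cost to bend each molecule into shape? Here you need energies, and a convention for them: unless something else is named, an energy here is an enthalpy at ωB97M-V/def2-TZVP on geometries from B3LYP-D3(BJ)/def2-SVP in the gas phase, and a barrier is counted from the separated molecules. For the bending itself, the electronic distortion energy of partner A at B3LYP-D3(BJ)/def2-SVP in the gas phase, 12.4 kcal/mol, is larger than that of partner B, 8.4 kcal/mol. What the two bent molecules get back from each other enters the balance too: the 12.4 kcal/mol of electronic energy to distort partner A, the 8.4 kcal/mol of electronic energy to distort partner B and the electronic interaction energy of -15.6 kcal/mol between them add up to the barrier of 5.2 kcal/mol in electronic energy above the separated molecules at B3LYP-D3(BJ)/def2-SVP in the gas phase.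

How high is the climb, then? The calculation gives a barrier in enthalpy above the separated molecules at ωB97M-V/def2-TZVP//B3LYP-D3(BJ)/def2-SVP in the gas phase that comes to 8.8 kcal/mol. And where does the step end? The ring closure comes with a reaction energy in enthalpy between the separate, relaxed molecules of the two sides at ωB97M-V/def2-TZVP//B3LYP-D3(BJ)/def2-SVP in the gas phase that comes to -60.8 kcal/mol.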